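`CC(=O)c1ccc([C:5]#[C:4][CH2:3][O:2][C:7](C)=[CH2:9])cc1>>CC(=O)c1ccc([C:5]([CH2:9][C:7](C)=[O:2])=[C:4]=[CH2:3])cc1`

`COC(=O)C[C:5]#[C:4][CH2:3][O:2][C:7](C)=[CH2:9]>>COC(=O)C[C:5]([CH2:9][C:7](C)=[O:2])=[C:4]=[CH2:3]`

The two reactions drawn here belong to one class: read from left to right, each is a propargyl Claisen-type [3,3]-sigmatropic rearrangement to an allene.

Same in both: an ether in which O2 links two carbon chains. On one side O2 is bonded to C3, a methylene attached to the alkyne C4-C5. On the other side it is bonded to C7, which carries a methyl group and a double bond to the terminal methylene C9. C9-C5 forms and O2-C3 breaks in the same step, and the reacting atoms form a ring of six atoms at the transition state. C7-O2 rises to a double bond, C9-C7 drops to a single bond, C3-C4 rises to a double bond, and C4-C5 goes from a triple to a double bond.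

The one group that differs sits on C5, an atom that gains a bond. In the 4-acetylphenyl member, C5 is bonded directly to a benzene ring with an acetyl group at the opposite ring position. In the (methoxycarbonyl)methyl member, C5 carries a methylene bonded to the carbonyl carbon of a methyl ester.

Each product is an allene, with C3 as its terminal methylene and C4 as its central carbon. C5 keeps its group and now also holds C9, a methylene joined to C7. C7 is the carbonyl carbon of a methyl ketone, with O2 as its oxygen. The 4-acetylphenyl member's product has a second ketone in its acetyl group; the (methoxycarbonyl)methyl member's product has a ketone and an ester.

The numbers compared are electronic energies at B3LYP-D3(BJ)/def2-SVP; the energies in both media rest on the geometries optimised in the gas phase; the zero of both barriers is the reactant at its lowest located minimum; two barriers that lie 1.0 kcal/mol or less apart count as too close to call.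

The barriers in the gas phase are 28.4 kcal/mol for the 4-acetylphenyl member and 25.3 kcal/mol for the (methoxycarbonyl)methyl member; the gap is 3.1 kcal/mol, and the lower barrier is the (methoxycarbonyl)methyl member's.

For the 4-acetylphenyl member the barrier in a conductor-like polarizable continuum model of acetonitrile is 28.1 kcal/mol, for the (methoxycarbonyl)methyl member it is 26.3 kcal/mol: the two lie 1.8 kcal/mol apart, and the (methoxycarbonyl)methyl member has the lower barrier.

Between the gas phase and the conductor-like model of acetonitrile the two barriers move by -0.3 kcal/mol (the 4-acetylphenyl member) and +1.0 kcal/mol (the (methoxycarbonyl)methyl member); taken as the (methoxycarbonyl)methyl member's barrier less the 4-acetylphenyl member's, the gap is -3.1 kcal/mol in the gas phase and -1.8 kcal/mol in the conductor-like model of acetonitrile, a move of 1.3 kcal/mol.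

Across 100 counted pairs of 73 reactions in this class, the same change of medium moves a barrier by 0.4 kcal/mol in the median and a pair's gap by 0.4 kcal/mol, sizes without sign; eight of ten gaps move by 0.7 kcal/mol or less; taken over the 77 pairs whose gap is called in the gas phase: the same order in the conductor-like model of acetonitrile in 75, the other order in none, too close to call in 2; this pair is one of those counted.

If a further pair of this class is in question, the gap in the conductor-like model of acetonitrile is usually found within 0.7 kcal/mol of the gap in the gas phase; a barrier's own median move, 0.4 kcal/mol, does not exceed a gap's 0.4 kcal/mol; how true the continuum model is lies outside these numbers.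

With 1.3 kcal/mol, the move of this pair's gap lies beyond the allowance of 0.7 kcal/mol; the (methoxycarbonyl)methyl member has the lower barrier in the gas phase and in the conductor-like model of acetonitrile alike: the order holds.

How often such an estimate holds was counted on some computed cases of the class; for further cases it may hold less often.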